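In `C1CC1[N+:8](=[CH2:1])[O-:5].N#CC[N:4]=[CH2:9]>>N#CC[N:4]1[O:5][N:8](C2CC2)[CH2:1][CH2:9]1`, a cyclopropyl group sits on N8, the middle atom of the dipole, and a cyanomethyl group sits on N4, the imine nitrogen. As drawn, from left to right, this step is a 1,3-dipolar cycloaddition of a nitrone to an imine. This way round is one of two ways in which these two partners could add; calculation alone does not settle which way such partners take in an experiment. The nitrone `[CH2:1]=[N+:8]([O-:5])C1CC1` carries a formal positive charge on N8 and a formal negative charge on O5, and C1 is an unsubstituted methylene end, double-bonded to N8. The imine `[CH2:9]=[N:4]CC#N` has a methylene end of its own, C9, double-bonded to N4, and the cyano group stands on the methylene carbon of the substituent on N4. Two bonds form: C1-C9 joins the two methylene ends, and O5-N4 joins the nitrone oxygen to the imine nitrogen. C1-N8 drops to a single bond, and C9-N4 drops to a single bond. The product `N#CC[N:4]1[CH2:9][CH2:1][N:8](C2CC2)[O:5]1` has a new five-membered ring of N4, O5, N8, C1 and C9, in which O5 is bonded to both nitrogens, N8 and O5 bear no formal charge, and C1 and C9 are methylene groups bonded to each other. Harmonic frequencies, geometries and energies all come from B3LYP-D3(BJ)/def2-SVP, gas phase; both barriers are heights above the separated molecules; throughout this class two molecules meet at the saddle point. To the electronic barrier is added the change in zero-point energy, the energy that a molecule's vibrations keep even at absolute zero. This step's barrier is 8.2 kcal/mol in electronic energy and 10.3 kcal/mol with zero-point energy: a correction of +2.1 kcal/mol. A median correction of +2.0 kcal/mol comes from 65 counted steps of the class; the range +1.6 kcal/mol to +2.2 kcal/mol covers four of five; the step told here lies inside that range. The class's lesson for a further step: electronic barrier plus 2.0 kcal/mol for the barrier with zero-point energy; a margin of 0.4 kcal/mol covered at least four in five counted steps. Applied here the rule yields 10.2 kcal/mol, the calculation 10.3 kcal/mol; that leaves 0.1 kcal/mol, which is inside the margin.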